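`O=C(C(F)(F)F)[C:5]1=[CH:9][CH:3]=[CH:2][C@@H:4]1[SiH3:7]>>O=C(C(F)(F)F)[C:5]1([SiH3:7])[CH:9]=[CH:3][CH:2]=[CH:4]1`

`CO[C:5]1=[CH:9][CH:3]=[CH:2][C@@H:4]1[SiH3:7]>>CO[C:5]1([SiH3:7])[CH:9]=[CH:3][CH:2]=[CH:4]1`

The two reactions drawn here belong to one class: read from left to right, each is a [1,5]-sigmatropic shift of a silyl group around a cyclopentadiene ring.

In both reactions the same five-membered carbon ring carries the same silyl group, and the same atoms take part in the shift. The ring runs through C5, C9, C3, C2 and C4 and closes back on C5. In each reactant C5-C9 and C3-C2 are drawn as double bonds, and C4 is the saturated ring carbon, bearing one hydrogen and the silyl group through Si7-C4. In the trifluoroacetyl member and the methoxy member alike, Si7-C5 forms and Si7-C4 breaks, so the silyl group passes from C4 to the neighbouring ring atom C5. The ring bonds are redrawn in the same step: C5-C9 drops to a single bond, C3-C2 drops to a single bond, C9-C3 rises to a double bond and C4-C2 rises to a double bond. The one group that is changed stands on C5: a trifluoroacetyl group, bonded through its carbonyl carbon, in the trifluoroacetyl member, and a methoxy group, bonded through its oxygen, in the methoxy member. C5 gains the new bond to silicon, so the varied group sits directly on a reacting atom. Each product is a cyclopentadiene whose saturated ring carbon C5 bears both the silyl group and the varied group.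

Either member's barrier starts from the reactant at its lowest located minimum; the kind of energy and the level stay the same throughout: electronic energy, at B3LYP-D3(BJ)/def2-SVP; the energies in both media rest on the geometries optimised in the gas phase; two barriers that lie 1.0 kcal/mol or less apart count as too close to call.

The barriers in the gas phase are 17.2 kcal/mol for the trifluoroacetyl member and 20.9 kcal/mol for the methoxy member; the gap is 3.7 kcal/mol, and the lower barrier is the trifluoroacetyl member's.

The trifluoroacetyl member comes to a barrier of 18.2 kcal/mol in a conductor-like polarizable continuum model of acetonitrile, the methoxy member to one of 20.9 kcal/mol: the two lie 2.7 kcal/mol apart, and the trifluoroacetyl member has the lower barrier.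

The trifluoroacetyl member's barrier moves by +1.0 kcal/mol from the gas phase to the conductor-like model of acetonitrile, the methoxy member's by 0.0 kcal/mol; the gap between the two, counted as the methoxy member's barrier less the trifluoroacetyl member's, changes from +3.7 kcal/mol to +2.7 kcal/mol, by 1.0 kcal/mol.

For the 132 pairs counted in this class, which 107 reactions make up, by size, the median move is 0.1 kcal/mol for a barrier and 0.2 kcal/mol for a gap, and eight gaps of ten move by 0.5 kcal/mol or less; counted over the 98 pairs whose gap is called in the gas phase: the same order in the conductor-like model of acetonitrile in 95, the other order in none, too close to call in 3; this pair is one of those counted.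

If a further pair of this class is in question, the gap in the conductor-like model of acetonitrile is estimated as the gap in the gas phase, plus or minus 0.5 kcal/mol in eight cases of ten; a barrier's own median move, 0.1 kcal/mol, does not exceed a gap's 0.2 kcal/mol; what is counted is what the change of medium does to a pair's gap, not the error of the continuum model.

This pair's gap moves by 1.0 kcal/mol, beyond the allowance of 0.5 kcal/mol; the order of the two holds, with the trifluoroacetyl member the lower in the gas phase as in the conductor-like model of acetonitrile.

How often such an estimate holds was counted on some computed cases of the class; for further cases it may hold less often.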